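`COc1ccc(-[c:5]2[n:6][n:7](C)[c:9](=O)[o:2]2)cc1`

The bonds at issue are C5-O2 and N7-C9 in `COc1ccc(-[c:5]2[n:6][n:7](C)[c:9](=O)[o:2]2)cc1>>COc1ccc([C:5]#[N+:6][N-:7]C)cc1.O=[C:9]=[O:2]`.

As drawn, from left to right, this step is a loss of carbon dioxide from a 1,3,4-oxadiazol-2(3H)-one to a nitrile imine.

What happens to those two bonds? Both break, and the drawing shows no bond that forms. C5-O2 and N7-C9 share no atom.

What do they belong to? The reactant has a ring of five atoms, running C5, N6, N7, C9, O2, with O2 bonded back to C5. It is drawn with no formal charge on any atom.

What sits on this ring? C5 bears a benzene ring, and that benzene ring has a methoxy group para to C5. N7 bears a methyl group. C9 carries a carbonyl oxygen outside the ring.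

What becomes of C9? C9, O2 and the carbonyl oxygen make up the carbon dioxide, in which C9-O2 rises to a double bond.

And what is the other molecule? It is an open chain of C5, N6 and N7, with the methoxyphenyl group on C5 at one end and the methyl group on N7 at the other. C5-N6 is drawn double in the reactant and triple in the nitrile imine. N6 carries a formal positive charge, and N7 carries a formal negative charge.

The geometries are those optimised in the gas phase, and a solvent model enters by single-point energies on them; every barrier is taken from the reactant at its lowest located minimum; all barriers rest on electronic energies from B3LYP-D3(BJ)/def2-SVP.

From a conductor-like polarizable continuum model of acetonitrile to the SMD (solvation model based on density) continuum model of acetonitrile this step's barrier goes from 48.1 kcal/mol to 49.0 kcal/mol; the shift with the change of model is +0.9 kcal/mol.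

In the class as counted, 111 steps, the shifts centre on a median of +0.5 kcal/mol, with eight of ten inside +0.2 kcal/mol to +0.8 kcal/mol; this step belongs to those counted and lies above that span.

Where a further step of this class comes in, add 0.5 kcal/mol to the value in the conductor-like model of acetonitrile, and the result estimates that step's barrier in the SMD model of acetonitrile; the margin on that is 0.3 kcal/mol, the span's greatest distance from the median; no error of a continuum model is in that margin, only the spread of the shift; with 0.3 kcal/mol of margin on 0.5 kcal/mol, eight cases of ten share the sign of the shift, while its size runs from +0.2 kcal/mol to +0.8 kcal/mol.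

Taking this step as the case, 48.1 kcal/mol plus 0.5 kcal/mol is 48.6 kcal/mol; in the SMD model of acetonitrile the calculation finds 49.0 kcal/mol, so that 0.4 kcal/mol lies between the two, outside the margin; with nothing added the gap would be 0.9 kcal/mol.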